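`C1CCC([C:2]#[C:7][CH2:5][S:6][CH:3]=[CH2:4])C1`

As drawn, the cyclopentyl ring sits on the alkyne carbon C2, whose triple bond runs to C7. C7 carries the methylene carbon C5, and C5 is tied through sulfur S6 to a vinyl group, C3 and then the terminal carbon C4. The reaction is `C1CCC([C:2]#[C:7][CH2:5][S:6][CH:3]=[CH2:4])C1>>C1CCC([C:2]([CH2:4][CH:3]=[S:6])=[C:7]=[CH2:5])C1`. As drawn, from left to right, this step is a propargyl Claisen-type [3,3]-sigmatropic rearrangement to an allene. C4-C2 forms and S6-C5 breaks, while C3-S6 and C5-C7 rise to double bonds, C2-C7 drops from a triple to a double bond and C4-C3 drops to a single bond. The reacting atoms of the transition state form a ring of six.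

The forecaster reasoned that sulfur should make the shift easier than in the oxygen analogue. It argued that the long and weak S6-C5 bond should be easy to break. The forecaster expected the alkyne to work against this by having to bend at C2 and C7. It judged the cyclopentyl group roughly neutral. For the reaction energy, the forecaster reasoned that trading a carbon-sulfur single bond for a stronger carbon-carbon single bond should favour the product. It reasoned that turning a carbon-carbon pi bond into a weaker carbon-sulfur pi bond should cost nearly as much back. The change from alkyne to allene was thought to be close to even. The forecaster concluded that the step should run mildly downhill.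

What follows is electronic energy at ωB97M-V/def2-TZVP on geometries from B3LYP-D3(BJ)/def2-SVP in the gas phase, with each barrier counted from the reactant at its lowest located minimum, wherever nothing else is named. The calculation gives a barrier of 28.1 kcal/mol in electronic energy above the reactant at its lowest located minimum at ωB97M-V/def2-TZVP//B3LYP-D3(BJ)/def2-SVP in the gas phase. The blind forecast of 27.0 kcal/mol for the barrier in electronic energy above the reactant at its lowest located minimum at ωB97M-V/def2-TZVP//B3LYP-D3(BJ)/def2-SVP in the gas phase came out 1.1 kcal/mol too low, which counts as a hit.

The kinds of energy can now be taken in turn. Next comes a barrier of 27.5 kcal/mol in electronic energy with zero-point energy above the reactant at its lowest located minimum at ωB97M-V/def2-TZVP//B3LYP-D3(BJ)/def2-SVP in the gas phase. Enthalpy brings a barrier of 26.8 kcal/mol in enthalpy above the reactant at its lowest located minimum at ωB97M-V/def2-TZVP//B3LYP-D3(BJ)/def2-SVP in the gas phase. The harmonic treatment of free energy yields a barrier of 29.4 kcal/mol in free energy (harmonic, 1 atm) above the reactant at its lowest located minimum at ωB97M-V/def2-TZVP//B3LYP-D3(BJ)/def2-SVP in the gas phase. A change of standard state then gives a barrier of 29.4 kcal/mol in free energy (harmonic, 1 M) above the reactant at its lowest located minimum at ωB97M-V/def2-TZVP//B3LYP-D3(BJ)/def2-SVP in the gas phase. In the treatment of low modes after Grimme, the entropy of each vibration lies between that of a harmonic oscillator and that of a free rotor, closer to the rotor the softer the vibration, while zero-point energy and enthalpy stay harmonic. That treatment arrives at a barrier of 28.6 kcal/mol in free energy (low modes after Grimme, 1 atm) above the reactant at its lowest located minimum at ωB97M-V/def2-TZVP//B3LYP-D3(BJ)/def2-SVP in the gas phase. Its counterpart on the other standard state is a barrier of 28.6 kcal/mol in free energy (low modes after Grimme, 1 M) above the reactant at its lowest located minimum at ωB97M-V/def2-TZVP//B3LYP-D3(BJ)/def2-SVP in the gas phase.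

The barrier can also be followed across levels of theory. Keeping the structures of the saddle point and of the minima on both sides as B3LYP-D3(BJ)/def2-SVP gave them, the barrier in electronic energy above the reactant at its lowest located minimum in the gas phase is 22.0 kcal/mol at B3LYP-D3(BJ)/def2-SVP, 21.7 kcal/mol at B3LYP/6-31G(d), 27.4 kcal/mol at ωB97X-D/def2-SVP, 28.5 kcal/mol at ωB97X-D/def2-TZVP and 28.1 kcal/mol at ωB97M-V/def2-TZVP. Taking the pairs one at a time, set against B3LYP-D3(BJ)/def2-SVP, B3LYP/6-31G(d)//B3LYP-D3(BJ)/def2-SVP moves the barrier, counted from the reactant at its lowest located minimum, by 0.3 kcal/mol: the two values count as about the same; both barriers are in electronic energy in the gas phase. In the second comparison, set against B3LYP-D3(BJ)/def2-SVP, ωB97X-D/def2-SVP//B3LYP-D3(BJ)/def2-SVP raises the barrier, counted from the reactant at its lowest located minimum, by 5.4 kcal/mol; both barriers are in electronic energy in the gas phase. A third comparison completes the set: set against B3LYP-D3(BJ)/def2-SVP, ωB97X-D/def2-TZVP//B3LYP-D3(BJ)/def2-SVP raises the barrier, counted from the reactant at its lowest located minimum, by 6.5 kcal/mol; both barriers are in electronic energy in the gas phase.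

Continuum models of two solvents come last. Going from the gas phase to a conductor-like polarizable continuum model of acetonitrile at B3LYP-D3(BJ)/def2-SVP, in electronic energy, moves the barrier, counted from the reactant at its lowest located minimum, by 0.0 kcal/mol: the two values count as about the same, and going from the gas phase to the SMD (solvation model based on density) continuum model of acetonitrile at B3LYP-D3(BJ)/def2-SVP, in electronic energy, moves the barrier, counted from the reactant at its lowest located minimum, by 0.4 kcal/mol: the two values count as about the same. For the second solvent, going from the gas phase to a conductor-like polarizable continuum model of toluene at B3LYP-D3(BJ)/def2-SVP, in electronic energy, moves the barrier, counted from the reactant at its lowest located minimum, by 0.0 kcal/mol: the two values count as about the same, and going from the gas phase to the SMD (solvation model based on density) continuum model of toluene at B3LYP-D3(BJ)/def2-SVP, in electronic energy, moves the barrier, counted from the reactant at its lowest located minimum, by 0.2 kcal/mol: the two values count as about the same.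

There remains where the step leads. The step shows a reaction energy that comes to -5.3 kcal/mol in electronic energy between the minima at the two ends of the path at B3LYP-D3(BJ)/def2-SVP in the gas phase. It also has a reaction energy that comes to -2.6 kcal/mol in electronic energy between the minima at the two ends of the path at ωB97M-V/def2-TZVP//B3LYP-D3(BJ)/def2-SVP in the gas phase. It ends with a reaction energy that comes to -3.7 kcal/mol in electronic energy between the reactant and the product, each at its lowest located minimum at ωB97M-V/def2-TZVP//B3LYP-D3(BJ)/def2-SVP in the gas phase. On the energy of the whole step, the blind forecast of -4.0 kcal/mol for the reaction energy in electronic energy between the reactant and the product, each at its lowest located minimum at ωB97M-V/def2-TZVP//B3LYP-D3(BJ)/def2-SVP in the gas phase came out 0.3 kcal/mol too low, which counts as a hit.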